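At what point on its path does the saddle point of `C[C:8]#[N+:1][O-:2].C[C:9](C)=[CH:7]C=O>>C[C:8]1=[N:1][O:2][C@@H:7](C=O)[C:9]1(C)C` lie, how does that go with the reaction energy, within the class and from class to class, and does this step go with its class?

Two bonds have to be made, C8-C9 and O2-C7, and no bond breaks as drawn. C8-N1 drops from the triple bond of the reactant to a double bond, and C9-C7 drops from a double bond to a single bond. The step drawn here, read from left to right, is a 1,3-dipolar cycloaddition of a nitrile oxide to an alkene.

The molecule on the left is acetonitrile oxide, a chain of C8, N1 and O2 with a methyl group on C8. It is drawn with a formal positive charge on N1 and a formal negative charge on O2. N1-O2 is drawn as a single bond on both sides of the reaction.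

The alkene partner is an unsaturated aldehyde, and its double bond joins C9 and C7. C9 carries two methyl groups and no hydrogen. C7 carries one hydrogen and a formyl group, which places the aldehyde carbon directly next to a reacting atom. The two ends of the alkene therefore differ as drawn, and the new bonds pair them in one definite way: O2 goes to C7, the carbon with the formyl group, and C8 goes to C9, the carbon with the two methyl groups.

The product is an isoxazoline, a ring of five atoms in the order C8, N1, O2, C7, C9, and it is drawn with no formal charges. C8 keeps its methyl group and now has a double bond to N1 within the ring. C9 has four carbon neighbours: its two methyl groups, C8 and C7. C7 has O2, C9, the formyl carbon and one hydrogen, and it is drawn as a stereocentre of one defined configuration. The formyl group stands outside the ring and is drawn the same on both sides.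

At the saddle point, C8, N1, O2, C7 and C9 form a ring of five atoms, and the aldehyde's carbonyl group lies s-cis to the reacting C9-C7 double bond.

Energies are electronic, at B3LYP-D3(BJ)/def2-SVP in the gas phase, counted from the complex of the two partners; how far a bond has come means the share made of its change in Wiberg bond order between the path's two ends. The step has a barrier of 20.6 kcal/mol and a reaction energy of -24.6 kcal/mol. The saddle point has C8-C9 at 2.12 Å (bond order 0.36) and O2-C7 at 2.34 Å (bond order 0.21). There the two forming bonds have come 30% of their way on the mean; in its class, 1,461 steps computed alike, the median is 26% and eight of ten lie between 21% and 31%: this step lies at the upper edge of that span, within a point of its end. Halved at the median of their reaction energies, -34.6 kcal/mol, these steps show a median of 24% at the saddle points of the more downhill half and of 29% in the other half: in this class the bonds have come less far at the saddle points of the more downhill steps; this step is of the less downhill half. Taken class by class, 87 classes computed alike: the classes' saddle points lie at a median of 27% in the third with the most downhill median reaction energies (-107.9 kcal/mol to -31.5 kcal/mol), 39% in the middle third, 51% in the third at the uphill end (-9.5 kcal/mol to +39.7 kcal/mol); this step's class, at -34.6 kcal/mol, belongs to the first third; for related steps textbooks know this direction, the more downhill the earlier the saddle point, as the Hammond postulate. In this step's class the bonds have come within 5 points of the class's median in eight of ten or more of the steps: so much to allow for on a next step of the class; less far the more downhill that next step is. For steps of this kind the more reliable ωB97M-V/def2-TZVP puts the reaction energy about 10 kcal/mol lower than B3LYP-D3(BJ)/def2-SVP does, which would make it about -35 kcal/mol for this step. At ωB97M-V/def2-TZVP the median reaction energy for this step's class would be about -45 kcal/mol in place of -34.6 kcal/mol.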